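Look first at what sits on and next to the reacting atoms, and keep this drawing in front of you: `C[C:2](=[O:5])[CH:3]=[C:4]=[O:9].FC(F)(F)/[N:1]=[CH:6]/c1ccccc1>>C[C:2]1=[CH:3][C:4](=[O:9])[N:1](C(F)(F)F)[C@H:6](c2ccccc2)[O:5]1`. As drawn, from left to right, this step is a [4+2] cycloaddition of an alpha-oxoketene with an imine to a 2,3-dihydro-1,3-oxazin-4-one.

Start on the left, where you meet two molecules. What does the alpha-oxoketene carry? C2 bears a methyl group and is double-bonded to O5. C3 bears one hydrogen and links C2 to C4, and C4 is double-bonded to both C3 and O9. The reacting ends of this molecule are O5 and C4, at the two ends of the four-atom unit O5, C2, C3, C4. And the imine? N1 carries a trifluoromethyl group and is double-bonded to C6, while C6 carries a phenyl group and one hydrogen.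

On the right stands a single molecule, a six-membered ring of O5, C2, C3, C4, N1 and C6. Which bonds are new? O5-C6 forms, and C4-N1 forms. Which are gone? You will find no pair of bonded atoms parted on the right; what you find are changes of bond type. O5-C2 drops to a single bond, C3-C4 drops to a single bond, C6-N1 drops to a single bond, and C2-C3 rises to a double bond.

What do the joined atoms carry now? N1 is bonded to C4, C6 and the trifluoromethyl group. C6 has four different neighbours, O5, N1, the phenyl group and hydrogen, and the drawing gives it one configuration.

All energies are electronic energies in the gas phase; only the level of the energy changes: the geometries are those of B3LYP-D3(BJ)/def2-SVP; a reaction energy is the difference between the separate, relaxed molecules of the two sides. At B3LYP-D3(BJ)/def2-SVP this step's reaction energy is -32.5 kcal/mol; at B3LYP-D3(BJ)/def2-TZVP it is -21.8 kcal/mol; the shift is +10.7 kcal/mol. For this class (40 counted steps), the shift has a median of +11.1 kcal/mol, eight of ten from +8.6 kcal/mol to +12.3 kcal/mol; among those counted, this step lies inside that span. With a further step of this class in hand, the estimate of the reaction energy at B3LYP-D3(BJ)/def2-TZVP is the value at B3LYP-D3(BJ)/def2-SVP plus 11.1 kcal/mol; the margin is 2.5 kcal/mol (how far the span above reaches from its median); what the margin covers is the shift's spread among the counted steps, not the error of either level. Worked on this step, -32.5 kcal/mol plus 11.1 kcal/mol makes -21.4 kcal/mol; the calculation at B3LYP-D3(BJ)/def2-TZVP has -21.8 kcal/mol; the difference, 0.4 kcal/mol, is inside the margin.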